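In `C[C:5]1=[N+:7]([O-:8])CCC1`, C5 carries a methyl group and belongs to a ring of five atoms that also holds N7. N7 carries the formal positive charge and O8 the formal negative one. In `FC(F)(F)OC[C:2]#[CH:1]`, C1 is the terminal carbon of the triple bond and carries one hydrogen, while C2 carries a methylene group with the trifluoromethoxy group on it. The step as drawn is `C[C:5]1=[N+:7]([O-:8])CCC1.FC(F)(F)OC[C:2]#[CH:1]>>C[C@@:5]12CCC[N:7]1[O:8][C:2](COC(F)(F)F)=[CH:1]2`.

As drawn, from left to right, this step is a 1,3-dipolar cycloaddition of a nitrone to an alkyne.

Two bonds form, C5-C1 and O8-C2, while C5-N7 drops to a single bond and C1-C2 drops to a double bond. C5 ends up bonded to the methyl group, a ring carbon, N7 and C1. At the transition state the reacting atoms form a ring of five atoms.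

How hard should this be? The forecaster reasoned that an alkyne was a poorer partner than an alkene because its stiff pi system had to bend at the transition state. The forecaster judged this alkyne to be essentially unactivated because the trifluoromethoxy group stood one methylene away from the triple bond. A new bond at C5 against the methyl group should push the barrier up as well. The forecaster thought that the locked ring of the nitrone would hold the barrier back. Trading two pi bonds for two sigma bonds should release heat. The forecaster argued that an alkyne would release more heat here than an alkene.

Unless something else is named, barriers are counted from the complex of the two partners and given in electronic energy, in the gas phase, at ωB97M-V/def2-TZVP//B3LYP-D3(BJ)/def2-SVP. The calculation gives a 17.9 kcal/mol barrier at ωB97M-V/def2-TZVP//B3LYP-D3(BJ)/def2-SVP in the gas phase, in electronic energy, above the complex of the two partners. As for the height of the climb, the blind forecast of 18.0 kcal/mol for the barrier in electronic energy above the complex of the two partners at ωB97M-V/def2-TZVP//B3LYP-D3(BJ)/def2-SVP in the gas phase turned out 0.1 kcal/mol too high, which counts as a hit.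

That is one way of quoting the saddle point. Zero-point energy comes in next, with an 18.4 kcal/mol barrier at ωB97M-V/def2-TZVP//B3LYP-D3(BJ)/def2-SVP in the gas phase, in electronic energy with zero-point energy, above the complex of the two partners. Enthalpy brings a 17.1 kcal/mol barrier at ωB97M-V/def2-TZVP//B3LYP-D3(BJ)/def2-SVP in the gas phase, in enthalpy, above the complex of the two partners.

The free energy of activation is the gap in free energy between the saddle point and the starting point, the quantity that enters a rate. The harmonic treatment gives a 22.1 kcal/mol barrier at ωB97M-V/def2-TZVP//B3LYP-D3(BJ)/def2-SVP in the gas phase, in free energy (harmonic, 1 atm), above the complex of the two partners. With the other standard state the entry is a 22.1 kcal/mol barrier at ωB97M-V/def2-TZVP//B3LYP-D3(BJ)/def2-SVP in the gas phase, in free energy (harmonic, 1 M), above the complex of the two partners. Treating the low modes apart gives a 20.4 kcal/mol barrier at ωB97M-V/def2-TZVP//B3LYP-D3(BJ)/def2-SVP in the gas phase, in free energy (low modes after Grimme, 1 atm), above the complex of the two partners, and the other standard state then gives a 20.4 kcal/mol barrier at ωB97M-V/def2-TZVP//B3LYP-D3(BJ)/def2-SVP in the gas phase, in free energy (low modes after Grimme, 1 M), above the complex of the two partners.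

The method can be varied too. Level after level on the same structures (the saddle point and the minima on both sides, from B3LYP-D3(BJ)/def2-SVP), the barrier in electronic energy above the complex of the two partners in the gas phase reads 15.0 kcal/mol at B3LYP-D3(BJ)/def2-SVP, 14.3 kcal/mol at B3LYP-D3(BJ)/6-31G(d), 19.6 kcal/mol at M06-2X/def2-TZVP, 19.1 kcal/mol at ωB97X-D/6-311+G(d,p) and 17.9 kcal/mol at ωB97M-V/def2-TZVP. Each of these can also be set against the level of the geometry. Going from B3LYP-D3(BJ)/def2-SVP to B3LYP-D3(BJ)/6-31G(d)//B3LYP-D3(BJ)/def2-SVP, in electronic energy in the gas phase, moves the barrier, counted from the complex of the two partners, by 0.7 kcal/mol: the two values count as about the same. Next, going from B3LYP-D3(BJ)/def2-SVP to M06-2X/def2-TZVP//B3LYP-D3(BJ)/def2-SVP, in electronic energy in the gas phase, raises the barrier, counted from the complex of the two partners, by 4.6 kcal/mol, and going from B3LYP-D3(BJ)/def2-SVP to ωB97X-D/6-311+G(d,p)//B3LYP-D3(BJ)/def2-SVP, in electronic energy in the gas phase, raises the barrier, counted from the complex of the two partners, by 4.1 kcal/mol.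

Where does the step lead? The path closes with a reaction energy of -42.1 kcal/mol at ωB97M-V/def2-TZVP//B3LYP-D3(BJ)/def2-SVP in the gas phase, in electronic energy, between the minima at the two ends of the path. The blind forecast of -36.0 kcal/mol for the reaction energy in electronic energy between the minima at the two ends of the path at ωB97M-V/def2-TZVP//B3LYP-D3(BJ)/def2-SVP in the gas phase turned out 6.1 kcal/mol too high. The level of the geometry gives a reaction energy of -39.1 kcal/mol at B3LYP-D3(BJ)/def2-SVP in the gas phase, in electronic energy, between the minima at the two ends of the path.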